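In `C1CC1[N+:2](=[CH2:4])[O-:3].CN(C)[C:7]#[N:1]>>CN(C)[C:7]1=[N:1][CH2:4][N:2](C2CC2)[O:3]1` two new bonds have to be made, C4-N1 and O3-C7. No bond has to be broken outright: C4-N2 drops to a single bond, and N1-C7 drops to a double bond. As drawn, from left to right, this step is a 1,3-dipolar cycloaddition of a nitrone to a nitrile. The nitrone `C1CC1[N+:2](=[CH2:4])[O-:3]` brings three atoms to the new ring: the methylene end C4, the nitrogen N2, which carries the cyclopropyl ring and the formal positive charge, and the oxygen O3, which carries the formal negative charge. C4 is joined to N2 by a double bond in this reactant, and O3 is joined to N2 by a single bond. The nitrile `CN(C)[C:7]#[N:1]` brings two atoms: C7, which carries the dimethylamino group, and the terminal nitrogen N1, joined to C7 by a triple bond. In `CN(C)[C:7]1=[N:1][CH2:4][N:2](C2CC2)[O:3]1` C4 is bound to N1 and O3 is bound to C7, so a ring closes, with five atoms in the order C7, N1, C4, N2, O3. C4 remains a methylene carbon, now standing between N1 and N2. O3 bridges N2 and C7. N2 and O3 carry no formal charge in the drawn product. The cyclopropyl ring stays on N2, and the dimethylamino group stays on C7.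

The path of this step can now be followed from the reactant end. Barriers are counted from the complex of the two partners; unless something else is named they are given in electronic energy, in the gas phase, at B3LYP-D3(BJ)/def2-SVP. Bond orders are Wiberg bond orders in the IAO basis. The bonds to look at are C4-N1 and O3-C7: at 2% of the stretch of the path in which the bonds change the electronic energy at B3LYP-D3(BJ)/def2-SVP in the gas phase is 6.3 kcal/mol above the complex of the two partners, with C4-N1 at 2.62 Å (bond order 0.05), O3-C7 at 2.51 Å (0.06). Where does the transition state lie? The transition state comes at 52% of the stretch of the path in which the bonds change. For this saddle point the calculation finds a barrier in electronic energy above the complex of the two partners at B3LYP-D3(BJ)/def2-SVP in the gas phase that comes to 16.4 kcal/mol. Beside it stands a barrier in electronic energy above the complex of the two partners at ωB97M-V/def2-TZVP//B3LYP-D3(BJ)/def2-SVP in the gas phase that comes to 17.8 kcal/mol. How far have the bond changes come at the transition state? Judged by how far the bond changes have come at the transition state, 36% on average (under 40% early, over 60% late), the transition state is early; the per cent of the stretch says where it lies on the way, which is another measure. Do C4-N1 and O3-C7 change together or one after the other? Along the path C4-N1 and O3-C7 change together. Bond by bond, C4-N1 is half changed at 60% of the stretch of the path in which the bonds change, and O3-C7 is half changed at 64% of that stretch. The path has a single stage. Again the atoms to look at are C4, N1, O3 and C7: at 75% of the stretch of the path in which the bonds change the electronic energy at B3LYP-D3(BJ)/def2-SVP in the gas phase is 4.9 kcal/mol above the complex of the two partners, with C4-N1 at 1.75 Å (bond order 0.75), O3-C7 at 1.73 Å (0.66). The point at 75% of that stretch is not the path's end: its energy stands 30.4 kcal/mol above the minimum at the product end of the path. The step carries a reaction energy of -25.5 kcal/mol in electronic energy between the minima at the two ends of the path at B3LYP-D3(BJ)/def2-SVP in the gas phase.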